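For `c1ccc([N+:3](=[CH2:9])[O-:1])cc1.C[C:6](C=O)=[CH2:8]>>C[C@:6]1(C=O)[CH2:9][N:3](c2ccccc2)[O:1][CH2:8]1`, the forecaster reasoned that the two new bonds would form unevenly. As drawn, from left to right, this step is a 1,3-dipolar cycloaddition of a nitrone to an alkene. Partner A is `[CH2:9]=[N+:3]([O-:1])c1ccccc1`, which bears O1, N3 and C9, and partner B is `[CH2:8]=[C:6](C)C=O`, which bears C6 and C8.

In partner A, C9 is a methylene end doubly bonded to N3, and N3 also carries O1 and a phenyl group. N3 bears a formal positive charge and O1 a formal negative charge. In partner B, C6 carries a methyl group and a formyl group and is doubly bonded to the methylene end C8. As drawn, C9-C6 forms and O1-C8 forms, while C9-N3 drops to a single bond and C6-C8 drops to a single bond. The product has a five-membered ring of C6, C9, N3, O1 and C8, the formal charges are gone, and the phenyl group stays on N3. C6 ends up bonded to four carbons: the methyl carbon, the formyl carbon, C8 and C9.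

The forecaster reasoned that the formyl group would pull electron density out of the alkene double bond. The terminal carbon C8 should then be the site most receptive to O1, which was expected to act as the electron-rich end of the dipole. C9 would then attach to C6, and the forecaster judged that bonding at a carbon with both substituents would lag behind. The forecaster expected both bonds to form in one concerted event, with O1-C8 shorter than C9-C6 at the saddle point. The forecaster pictured a central transition state, with the ring midway on its road to the product. For the height of the barrier, the forecaster argued that the phenyl group would raise the energy of the dipole's occupied orbital. It also reasoned that the dispersion correction would stabilise the compact cyclic arrangement. From these two points the forecaster inferred a figure for the barrier above the separated reactants.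

The calculation now follows the step from the two partners to the ring. The path has a single stage. The saddle point in question is the exo one, with the formyl group s-trans to the C6-C8 double bond, and its reacting atoms form a ring of five atoms.

The new carbon-carbon bond comes up for inspection here. The optimised structure has C9-C6 at 2.26 Å at the transition state, and the path ends with C9-C6 at 1.56 Å at the product end of the path. The blind forecast of 2.35 Å for C9-C6 at the transition state came out 0.09 Å too long, which counts as a hit.

The new carbon-oxygen bond is the next question. The saddle point has O1-C8 at 2.00 Å, and the path ends with O1-C8 at 1.43 Å at the product end of the path. The blind forecast of 2.05 Å for O1-C8 at the transition state came out 0.05 Å too long, which counts as a hit.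

How far have the bonds come at this point, judged by their electrons and their lengths alike? Here charges are IAO charges and bond orders are Wiberg bond orders in the IAO basis, at B3LYP-D3(BJ)/def2-SVP. The two forming bonds show a C9-C6 bond order of 0.32 at the transition state and an O1-C8 bond order of 0.41. The bonds already present in the partners show a C9-N3 bond order of 1.37, a C6-C8 bond order of 1.41 and an N3-O1 bond order of 1.18. C9-C6 has covered 34% of the way to its product bond order, and O1-C8 has covered 43% of the way to its product bond order. On average the two forming bonds stand at 38% of their change in bond order. The blind forecast that the transition state would be central does not hold: the saddle point is early.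

What remains is the energy of the step. The level is B3LYP-D3(BJ)/def2-TZVP//B3LYP-D3(BJ)/def2-SVP in the gas phase, the energies are given in electronic energy and a barrier is counted from the separated molecules, unless something else is named. The step as a whole comes with a -23.2 kcal/mol reaction energy at B3LYP-D3(BJ)/def2-TZVP//B3LYP-D3(BJ)/def2-SVP in the gas phase, in electronic energy, between the separate, relaxed molecules of the two sides. The climb to the saddle point can be divided between the two partners and their contact. The 11.4 kcal/mol of electronic energy to distort partner A, the 9.1 kcal/mol of electronic energy to distort partner B and the electronic interaction energy of -18.3 kcal/mol between them add up to the barrier of 2.2 kcal/mol in electronic energy above the separated molecules at B3LYP-D3(BJ)/def2-SVP in the gas phase. The surrounding medium enters next. The barrier, counted from the separated molecules, rises by 2.0 kcal/mol on the way from the gas phase into a conductor-like polarizable continuum model of acetonitrile, at B3LYP-D3(BJ)/def2-SVP, in electronic energy. The barrier, counted from the separated molecules, moves by 1.0 kcal/mol on the way from the gas phase into a conductor-like polarizable continuum model of toluene, at B3LYP-D3(BJ)/def2-SVP, in electronic energy: the two values count as about the same. The last question is how the height depends on functional and basis set. Level after level on the same structures (the saddle point and the minima on both sides, from B3LYP-D3(BJ)/def2-SVP), the barrier in electronic energy above the separated molecules in the gas phase reads 2.2 kcal/mol at B3LYP-D3(BJ)/def2-SVP, 11.0 kcal/mol at B3LYP/6-31G(d), 4.7 kcal/mol at ωB97X-D/def2-SVP, 9.3 kcal/mol at ωB97X-D/def2-TZVP and 6.9 kcal/mol at B3LYP-D3(BJ)/def2-TZVP. The blind forecast of 11.0 kcal/mol for the barrier in electronic energy above the separated molecules at B3LYP-D3(BJ)/def2-TZVP//B3LYP-D3(BJ)/def2-SVP in the gas phase came out 4.1 kcal/mol too high. On the same geometries the more reliable ωB97M-V/def2-TZVP gives this step a barrier of 7.7 kcal/mol and a reaction energy of -34.2 kcal/mol.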